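Exam question: in `CC(C)(C)C[C:7][F:4].C1CC1[SiH3:9]>>CC(C)(C)C[C@H:7]([F:4])[SiH2:9]C1CC1`, where does H9 stand at the saddle point, and how high does that saddle point lie?

As drawn, from left to right, this step is an insertion of a singlet carbene into the Si-H bond of a hydrosilane. Partner A is `CC(C)(C)C[C:7][F:4]`, which bears F4 and C7, and partner B is `[SiH3:9]C1CC1`, which bears H9 and Si9.

The structures settle what has to change. C7 carries two groups: F4 and a methylene group that bears a tert-butyl group. Si9 carries three hydrogens, H9 among them, and a carbon ring. That ring in partner B has three carbon atoms. In the product, C7 holds F4, the former H9, Si9 and the methylene group, while Si9 keeps its ring and two hydrogens. C7-Si9 and C7-H9 form, and Si9-H9 breaks, all in the same step. Three questions arise from this. How long are these three bonds at the saddle point? How far has each one come? What does the step cost, and where does it end?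

Geometry comes first: the optimised structure has lengths of 2.56 Å for C7-Si9 and 2.10 Å for C7-H9 and 1.51 Å for Si9-H9 at the transition state. For comparison, the new bonds reach a C7-Si9 distance of 1.92 Å at the product end of the path and a C7-H9 distance of 1.11 Å. The bond to be broken enters with an Si9-H9 distance of 1.49 Å at the reactant end of the path.

Now the electronic side of the same structure. The charges are IAO charges and the bond orders are of Wiberg's kind, in the IAO basis, at B3LYP-D3(BJ)/def2-SVP. In these terms, C7-Si9 stands at 24% of its change in bond order at the transition state, C7-H9 stands at 13% of its change in bond order, and Si9-H9 stands at 14% of its change in bond order. This gives the answer on H9: at the transition state, Si9-H9 and C7-H9 are about equally far along. What about the two bonds at C7? Here the bond order of C7-Si9 at the transition state, 0.21, is larger than that of C7-H9, 0.12. Where on the path does this structure lie? The saddle point is early.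

Which atoms move in the mode that crosses the saddle point? The structure has a single imaginary frequency of 109i cm-1. In that mode, C7-Si9 makes up 58% of the stretching of the three forming and breaking bonds in the imaginary mode, and C7-H9 makes up 42% of the stretching of the three forming and breaking bonds in the imaginary mode. For the third bond, Si9-H9 makes up 0% of the stretching of the three forming and breaking bonds in the imaginary mode.

How high, then, is the saddle point? What follows is electronic energy at ωB97M-V/def2-TZVP on geometries from B3LYP-D3(BJ)/def2-SVP in the gas phase, with each barrier counted from the separated molecules, wherever nothing else is named. The calculation gives a 0.0 kcal/mol barrier above the separated molecules, in electronic energy at ωB97M-V/def2-TZVP//B3LYP-D3(BJ)/def2-SVP in the gas phase. The second figure for the climb is a 3.3 kcal/mol barrier above the complex of the two partners, in electronic energy at ωB97M-V/def2-TZVP//B3LYP-D3(BJ)/def2-SVP in the gas phase.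

What does it cost to bend each partner into shape? The electronic distortion energy of partner A at B3LYP-D3(BJ)/def2-SVP in the gas phase, 1.8 kcal/mol, and that of partner B, 2.6 kcal/mol, are about the same. Against this cost stands an electronic interaction energy of -6.6 kcal/mol between the two distorted partners at the transition state at B3LYP-D3(BJ)/def2-SVP in the gas phase.

Where does the step end? It closes with a reaction energy that comes to -79.6 kcal/mol between the separate, relaxed molecules of the two sides, in electronic energy at ωB97M-V/def2-TZVP//B3LYP-D3(BJ)/def2-SVP in the gas phase.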